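`C[N:8]=[N+:2]=[N-:9].Fc1c(F)c(F)c([C:5]#[CH:3])c(F)c1F>>C[n:8]1[n:2][n:9][c:5](-c2c(F)c(F)c(F)c(F)c2F)[cH:3]1`

`C[N:8]=[N+:2]=[N-:9].c1coc([C:5]#[CH:3])n1>>C[n:8]1[n:2][n:9][c:5](-c2ncco2)[cH:3]1`

The two reactions shown share their class: either one, taken from left to right as drawn, is a 1,3-dipolar cycloaddition of an azide to an alkyne.

Both the pentafluorophenyl member and the oxazol-2-yl member start from the same azide, `C[N:8]=[N+:2]=[N-:9]`, a chain of three nitrogens, N8, N2 and N9, with a methyl group on N8. Each pairs it with a terminal alkyne, whose C3 carries a hydrogen and whose C5 carries a ring. On the right-hand side of each reaction, one molecule stands where the left-hand side has two. Two bonds are new, N8-C3 and N9-C5, and they close a ring of five atoms: N8, N2, N9, C5 and C3. Gone from the left-hand side are the carbon-carbon triple bond and the open azide chain, with its plus charge on N2 and its minus charge on N9.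

The one group changed is the ring on C5: pentafluorophenyl in the pentafluorophenyl member, oxazol-2-yl in the oxazol-2-yl member. On the left-hand side it stands directly on the alkyne carbon C5. On the right-hand side it stands directly on the same atom, now a ring carbon bonded to N9 and C3. Both sides therefore have the group on an atom whose bonds change. The pentafluorophenyl ring is attached through the one ring carbon that bears no fluorine. The oxazol-2-yl ring is attached through the carbon between its oxygen and its nitrogen.

The reaction energies compared are electronic ones, from the single level B3LYP-D3(BJ)/def2-SVP; right-hand side less left-hand side, taken between the separate, relaxed molecules of the two sides: that is either member's reaction energy; which member has the lower, that is the more negative, reaction energy is said only for differences above 1.0 kcal/mol; the four numbers rest on the structures optimised in the gas phase.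

The reaction energies in the gas phase are -75.5 kcal/mol (the pentafluorophenyl member) and -78.3 kcal/mol (the oxazol-2-yl member), so that the oxazol-2-yl member lies 2.8 kcal/mol lower.

Taken in a conductor-like polarizable continuum model of toluene, the reaction energy is -76.4 kcal/mol in the pentafluorophenyl member's case and -79.2 kcal/mol in the oxazol-2-yl member's, so that the oxazol-2-yl member lies 2.8 kcal/mol lower.

On paper, the oxazol-2-yl member's reaction forwards and the pentafluorophenyl member's backwards add up to an exchange, whose energy is the oxazol-2-yl member's reaction energy less the pentafluorophenyl member's.

From the gas phase to the conductor-like model of toluene, -0.9 kcal/mol is the shift of the pentafluorophenyl member's reaction energy and -0.9 kcal/mol that of the oxazol-2-yl member's; the difference is -2.8 kcal/mol both times: unchanged to the tenth.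

Within the class (420 counted pairs from 327 reactions), signs aside, the median is 0.6 kcal/mol for a reaction energy's shift and 0.2 kcal/mol for a difference's change, and 0.6 kcal/mol bounds the change in eight pairs out of ten; a lower member is named in the gas phase in 264 pairs; in the conductor-like model of toluene that member stays lower in 237, gives way in none, and the call is too close in 27; that count includes this pair.

For one more pair from the class, the difference in the gas phase is kept as the estimate in the conductor-like model of toluene, with 0.6 kcal/mol either way covering eight cases out of ten; the lower member stays the lower in 237 of 264 pairs that can be ranked; single reaction energies are shifted at least twice as much, 0.6 kcal/mol against 0.2 kcal/mol in the median; the counts compare one setting with the other and give no verdict on the continuum model.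

In this pair the difference is the same to the tenth at both settings, within the rule's 0.6 kcal/mol; the oxazol-2-yl member stays the lower member, in the gas phase and in the conductor-like model of toluene.

How often such an estimate holds was counted on some computed cases of the class; for further cases it may hold less often.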